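Two bonds have to be made in `CC(=O)[C:7]#[N+:9][O-:1].CC(C)(C)[C:2]#[CH:3]>>CC(=O)[c:7]1[n:9][o:1][c:2](C(C)(C)C)[cH:3]1`: C7-C3 forms between the nitrile oxide carbon and the alkyne carbon that carries hydrogen, and O1-C2 forms between the nitrile oxide oxygen and the alkyne carbon that carries the tert-butyl group. The triple bond between C7 and N9 of the nitrile oxide ends as a ring double bond, and the triple bond between C3 and C2 of the alkyne does the same. The nitrile oxide is a chain of three atoms, C7, N9 and O1, with a formal positive charge on N9 and a formal negative charge on O1. An acetyl group sits on C7, joined through its carbonyl carbon. The other molecule is a terminal alkyne: C3 carries one hydrogen, and C2 is joined to the quaternary carbon of the tert-butyl group. The product is an isoxazole, a new ring of five atoms in which O1 stands between N9 and C2, and the formal charges are gone. In this ring C7 bears the acetyl group, and C3 bears its hydrogen between C2 and C7.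

This reaction's class has a card (a summary in numbers, counted over reactions of one class), which rests on 42 reactions of our own computing; each is, as drawn, a 1,3-dipolar cycloaddition of a nitrile oxide to an alkyne; without exception they pair a nitrile oxide with a terminal alkyne; for each the path counted is the one that bonds the substituted carbon of the alkyne to the oxygen end of the dipole. All energies here are electronic, at ωB97M-V/def2-TZVP//B3LYP-D3(BJ)/def2-SVP in the gas phase, and a barrier is measured from the separated molecules. The card's median barrier is 11.2 kcal/mol, and eight of ten of its barriers lie between 8.6 kcal/mol and 14.7 kcal/mol. As an estimate for a member left out, the median of the others has a mean absolute error of 2.3 kcal/mol; for 50% of the members it lies within two kcal/mol. For this reaction the estimate, the median of the other members, is 11.3 kcal/mol. 9.6 kcal/mol is the barrier from this reaction's own calculation. Against the card's middle eight tenths this barrier lies inside the span. The estimate missed by 1.7 kcal/mol, too high; that is smaller than the card's mean error of 2.3 kcal/mol. At the saddle point, the card has C7-C3 between 2.10 Å and 2.21 Å in eight of ten reactions and estimates 2.16 Å; calculated: 2.11 Å; the card has O1-C2 between 2.39 Å and 3.02 Å in eight of ten reactions and estimates 2.68 Å; calculated: 2.92 Å.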